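`COC(=O)C[N+:4](=[CH2:7])[O-:1].c1coc([C:9]#[CH:2])n1`

What actually happens, bond by bond, when this nitrone meets this alkyne?

Let us start with the ring of five atoms in which the bonds change: O1, N4 and C7 come from one molecule, C2 and C9 from the other. Here is the reaction as drawn: `COC(=O)C[N+:4](=[CH2:7])[O-:1].c1coc([C:9]#[CH:2])n1>>COC(=O)C[N:4]1[CH2:7][CH:2]=[C:9](c2ncco2)[O:1]1`. The step drawn here, read from left to right, is a 1,3-dipolar cycloaddition of a nitrone to an alkyne.

Take the left-hand partner, `[CH2:7]=[N+:4]([O-:1])CC(=O)OC`, on its own. N4 carries a formal positive charge and O1, bonded to N4, a formal negative charge; C7 is a methylene end joined to N4 by a double bond. N4 also bears a methylene group that leads on to the ester group. The other partner, `[CH:2]#[C:9]c1ncco1`, has a triple bond between C9 and the terminal C2, and C9 bears the oxazole ring.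

Now read the product, `COC(=O)C[N:4]1[CH2:7][CH:2]=[C:9](c2ncco2)[O:1]1`. Two bonds form: C7-C2 and O1-C9. C7-N4 drops to a single bond. C2-C9 drops to a double bond inside the new ring. O1 keeps its bond to N4, so the ring reads N4, C7, C2, C9, O1 and closes back on N4.

Those two new bonds are what we follow along the path, so the numbers need a footing. Unless the sentence names something else, read every energy as electronic energy at B3LYP-D3(BJ)/def2-SVP in the gas phase and every barrier as measured from the complex of the two partners. Bond orders are Wiberg bond orders in the IAO basis.

Look at the pairs C7 and C2, and O1 and C9. 2% into the stretch of the path in which the bonds change, the electronic energy at B3LYP-D3(BJ)/def2-SVP in the gas phase stands at 4.4 kcal/mol above the complex of the two partners; C7-C2 is 2.62 Å long (bond order 0.07), O1-C9 is 2.57 Å long (0.05).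

How high does the energy climb on this path? The calculation gives a 10.6 kcal/mol barrier above the complex of the two partners, in electronic energy at B3LYP-D3(BJ)/def2-SVP in the gas phase. Beside it stands a 14.7 kcal/mol barrier above the complex of the two partners, in electronic energy at ωB97M-V/def2-TZVP//B3LYP-D3(BJ)/def2-SVP in the gas phase.

Where does the transition state lie? The transition state is reached at 34% of the stretch of the path in which the bonds change. And how far have the bond changes come there? Judged by how far the bond changes have come at the transition state, 29% on average (under 40% early, over 60% late), the transition state is early; the per cent of the stretch says where it lies on the way, which is another measure. What do the pairs C7 and C2, and O1 and C9, look like at that saddle point? 34% into the stretch of the path in which the bonds change, the electronic energy at B3LYP-D3(BJ)/def2-SVP in the gas phase stands at 10.6 kcal/mol above the complex of the two partners; C7-C2 is 2.12 Å long (bond order 0.37), O1-C9 is 2.30 Å long (0.22). Which of the two new bonds has come further there? At the transition state, C7-C2 is further along than O1-C9.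

Do C7-C2 and O1-C9 change together, or one after the other? Along the path C7-C2 changes before O1-C9. At which points of the path does each of them reach its halfway mark? C7-C2 is half changed at 41% of the stretch of the path in which the bonds change, and O1-C9 is half changed at 64% of that stretch. The path has a single stage.

Now return to the same two pairs of atoms, C7 with C2 and O1 with C9. 96% into the stretch of the path in which the bonds change, the electronic energy at B3LYP-D3(BJ)/def2-SVP in the gas phase stands at 33.2 kcal/mol below the complex of the two partners; C7-C2 is 1.54 Å long (bond order 0.99), O1-C9 is 1.51 Å long (0.92). The path goes on beyond the point at 96% of that stretch: the energy there is still 14.0 kcal/mol above the minimum at the product end of the path. For the whole step the calculation finds a reaction energy that comes to -47.2 kcal/mol between the minima at the two ends of the path, in electronic energy at B3LYP-D3(BJ)/def2-SVP in the gas phase.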